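`COC(=O)C[C:1]#[N+:2][S-:3].c1ccc([C:6]#[CH:9])nc1>>COC(=O)C[c:1]1[n:2][s:3][c:6](-c2ccccn2)[cH:9]1`

`COC(=O)C[C:1]#[N+:2][S-:3].c1csc([C:6]#[CH:9])c1>>COC(=O)C[c:1]1[n:2][s:3][c:6](-c2cccs2)[cH:9]1`

One class holds both reactions shown: taken from left to right as drawn, either one is a 1,3-dipolar cycloaddition of a nitrile sulfide to an alkyne.

Same in both reactions: the left-hand side holds the nitrile sulfide, with C1 bonded to N2 and N2 to S3, and a methylene carrying the ester group on C1. Its partner is a terminal alkyne, C6 and C9, with hydrogen on C9. The right-hand side is a single molecule with a new five-membered ring of three carbons, one nitrogen and one sulfur. Around that ring the atoms are C1, N2, S3, C6 and C9, then back to C1. Two new bonds form, alike in both reactions: C1-C9 and S3-C6. The drawn triple bonds C1-N2 and C9-C6 are gone; on the right both are bonds of the ring. No bond between labelled atoms breaks outright, and the formal charges on N2 and S3 are gone as well. The one group that changes is the substituent on C6: a 2-pyridyl group in the 2-pyridyl member, a 2-thienyl group in the 2-thienyl member. It sits directly on C6, an atom whose bonds change, on both sides: on the left C6 is the alkyne carbon bonded to C9, on the right the ring carbon bonded to S3 and C9. In the 2-pyridyl member the group's ring nitrogen stands next to the carbon attached to C6; in the 2-thienyl member the group's ring sulfur stands there.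

One definition serves both members: right-hand side less left-hand side, taken between the separate, relaxed molecules of the two sides; which member has the lower, that is the more negative, reaction energy is said only for differences above 1.0 kcal/mol; reactants and products keep their gas-phase structures, and the solvent model is applied to these in a single-point calculation; neither the kind of energy nor the level changes: each number is an electronic reaction energy at B3LYP-D3(BJ)/def2-SVP.

In the gas phase the reaction energy of the 2-pyridyl member is -88.6 kcal/mol and that of the 2-thienyl member -84.3 kcal/mol, so that the 2-pyridyl member lies 4.3 kcal/mol lower.

Taken in a conductor-like polarizable continuum model of toluene, the reaction energy is -85.3 kcal/mol in the 2-pyridyl member's case and -81.6 kcal/mol in the 2-thienyl member's; the two differ by 3.7 kcal/mol, with the 2-pyridyl member the lower.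

The difference, the 2-thienyl member's reaction energy less the 2-pyridyl member's, is itself a reaction energy: that of a formal exchange, the 2-thienyl member's reaction run forwards and the 2-pyridyl member's run backwards.

The step from the gas phase to the conductor-like model of toluene changes the reaction energy of the 2-pyridyl member by +3.3 kcal/mol and that of the 2-thienyl member by +2.7 kcal/mol: the difference goes from +4.3 kcal/mol to +3.7 kcal/mol, a change of 0.6 kcal/mol.

For 363 pairs from 281 reactions of the class, a pair's difference changes by a median of 0.2 kcal/mol, against 1.8 kcal/mol for a reaction energy alone, both as sizes; in eight pairs out of ten the change is 0.6 kcal/mol or less; a lower member is named in the gas phase in 186 pairs; in the conductor-like model of toluene that member stays lower in 176, gives way in none, and the call is too close in 10; this pair was itself counted.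

If the pair is a new one of this class, estimate the difference in the conductor-like model of toluene by the one in the gas phase; eight times out of ten the two lie within 0.6 kcal/mol; in 176 of the 186 ranked pairs the lower member stays the same; the 0.2 kcal/mol of a difference compares with 1.8 kcal/mol for a reaction energy on its own: at least double; the 0.6 kcal/mol reflects how the differences scatter, not how accurate the continuum model is.

In this pair the difference changes by 0.6 kcal/mol, within the rule's 0.6 kcal/mol; the ranking is the same both times: the 2-pyridyl member lies lower in the gas phase and in the conductor-like model of toluene.

How often such an estimate holds was counted on some computed cases of the class; for further cases it may hold less often.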